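How far does the barrier of this step depend on the kind of calculation: `C[C:9](O)=[O:2].C=[C:1](C)[CH2:8][OH:3]>>[O:3]=[CH2:8].C=[C:1](C)[C:9](C)(O)[OH:2]`?

C1-C9 and H3-O2 have to be made, and C8-C1 and O3-H3 have to be broken. In this step a carbon-carbon bond forms, a hydrogen-oxygen bond forms, a carbon-carbon bond breaks, a hydrogen-oxygen bond breaks, a carbon-oxygen single bond becomes a double bond and a carbon-oxygen double bond becomes a single bond; the steps of its class, steps that start from two molecules, taken from a public data set and computed anew, all share this pattern of bonds between the same elements. The class takes in which changing bonds share an atom and leaves out all else in a structure; in size the members go up to 10 non-hydrogen atoms.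

Take the two molecules in turn. Acetic acid offers C9, a carbonyl carbon that bears a methyl group, a hydroxyl group and the doubly bonded O2. Methallyl alcohol has C1 as its inner alkene carbon, with a methylene end doubly bonded to it, a methyl group on it, and the carbinol carbon C8 attached by a single bond. C8 bears two hydrogens and the oxygen O3, and O3 carries H3. C1-C9 joins the alkene carbon of the alcohol to the carbonyl carbon of the acid, and C8-C1 is lost from that same alkene carbon. H3 leaves O3 and lands on O2, the carbonyl oxygen of the acid. C8-O3 rises to a double bond, and C9-O2 drops to a single bond. At the saddle point the reacting atoms C1, C9, O2, H3, O3 and C8 form a ring of six atoms. One product is formaldehyde, made of C8 and O3. In the other, C9 now bears C1, its methyl group and two hydroxyl groups, one of them the new O2-H3 group.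

Both barriers are electronic energies in the gas phase, counted from the separated molecules, on geometries from B3LYP-D3(BJ)/def2-SVP. The barrier of this step: 59.8 kcal/mol at B3LYP-D3(BJ)/def2-SVP; 70.7 kcal/mol at ωB97M-V/def2-TZVP; the move, +10.9 kcal/mol. That move has a median of +9.9 kcal/mol in its class (119 steps computed alike) and runs from +7.4 kcal/mol to +12.7 kcal/mol in eight of ten: this step lies inside that span. To estimate the barrier at ωB97M-V/def2-TZVP of a next step computed alike, take its barrier at B3LYP-D3(BJ)/def2-SVP, add the median of the class and keep 2.8 kcal/mol as allowance; eight of ten or more of the counted steps lay inside. Taken as it is, this step's barrier at B3LYP-D3(BJ)/def2-SVP misses the one at ωB97M-V/def2-TZVP by 10.9 kcal/mol; adding the median gives 69.7 kcal/mol and leaves 1.0 kcal/mol: within the allowance. This step belongs to the 119 steps counted.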